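Student: How high is the barrier in `O=[N+]([O-])c1ccc([N:3]=[N+:9]=[N-:7])cc1.COC(=O)C[C:4]#[CH:1]>>COC(=O)C[c:4]1[n:3](-c2ccc([N+](=O)[O-])cc2)[n:9][n:7][cH:1]1`, and what does its transition state look like?

Tutor: The forecaster reasoned that the nitro group on the aryl ring pulled electron density out of the azide and lowered its empty orbital. As drawn, from left to right, this step is a 1,3-dipolar cycloaddition of an azide to an alkyne. Partner A is `[N-:7]=[N+:9]=[N:3]c1ccc([N+](=O)[O-])cc1`, which bears N3, N7 and N9, and partner B is `[CH:1]#[C:4]CC(=O)OC`, which bears C1 and C4.

Read the drawing next. N3 carries the aryl ring, N7 stands at the end of the azide chain, and N9 sits between them. C1 is the terminal alkyne carbon with its hydrogen, and C4 carries the methylene that joins it to the ester group. Two bonds form, N3-C4 and N7-C1. The drawn product holds a ring of five atoms.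

From there the forecaster argued that the filled orbital of the alkyne and the empty orbital of the azide would make the main interaction. It expected the filled orbital to be larger on C1 and the empty orbital to be larger on N7. The N7-C1 bond should therefore be the more advanced of the two at the transition state, and N3-C4 should stay behind it. The forecaster thought that both bonds would still be far from their final lengths. For the height of the climb, the forecaster reasoned that this azide and this alkyne had no strong push-pull pairing. The nitro group would help modestly, and the ester would barely matter. The forecaster pictured the transition state roughly midway along the path.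

Now to the calculation, beginning with the climb. Energies are given in electronic energy at ωB97M-V/def2-TZVP//B3LYP-D3(BJ)/def2-SVP in the gas phase and a barrier is counted from the complex of the two partners, unless something else is named. On the geometries optimised at B3LYP-D3(BJ)/def2-SVP, the saddle point's and those of the minima on both sides, the barrier in electronic energy above the complex of the two partners in the gas phase comes to 21.6 kcal/mol at B3LYP-D3(BJ)/def2-SVP, 19.5 kcal/mol at B3LYP-D3(BJ)/6-31G(d), 26.8 kcal/mol at M06-2X/6-311+G(d,p), 21.1 kcal/mol at PBE0-D3(BJ)/def2-SVP and 25.7 kcal/mol at ωB97M-V/def2-TZVP. The blind forecast of 23.0 kcal/mol for the barrier in electronic energy above the complex of the two partners at ωB97M-V/def2-TZVP//B3LYP-D3(BJ)/def2-SVP in the gas phase came out 2.7 kcal/mol too low. For the whole step, the calculation arrives at a reaction energy that comes to -63.2 kcal/mol between the minima at the two ends of the path, in electronic energy at ωB97M-V/def2-TZVP//B3LYP-D3(BJ)/def2-SVP in the gas phase. The path runs in one stage.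

Turn to the geometry of the saddle point. The optimised structure has N3-C4 measuring 2.28 Å at the transition state. The forecast of 2.35 Å for N3-C4 came out 0.07 Å too long, which counts as a hit. The other new contact shows N7-C1 measuring 2.08 Å. The forecast of 2.15 Å for N7-C1 came out 0.07 Å too long, which counts as a hit. Closing the ring gives N3-C4 measuring 1.37 Å at the product end of the path, with N7-C1 measuring 1.36 Å.

A word on terms: by bond order is meant the Wiberg bond order in the IAO basis, by charge the IAO charge, at B3LYP-D3(BJ)/def2-SVP. How far have the bonds come at the saddle point? The calculation finds an N3-C4 bond order of 0.24 at the transition state and an N7-C1 bond order of 0.35. Within the azide chain the same structure carries an N9-N7 bond order of 2.12, and within the alkyne a C4-C1 bond order of 2.52. N3-C4 has made 20% of its change in bond order, and N7-C1 has made 26% of its change in bond order. The two forming bonds have made 23% of their change in bond order on average, alongside a synchronicity of 0.86 at the transition state. The blind forecast that the transition state would be central does not hold: the saddle point is early.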